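`N#[C:8][C:5](=[O:9])[CH:7]=O`

Three carbons stand in a chain in this molecule. The middle one, C5, carries the carbonyl oxygen O9 and bears no hydrogen. On one side of C5 stands C8, the carbon of a cyano group; on the other stands C7, the carbon of a formyl group with its one hydrogen and its own oxygen. Drawn out, the reaction is `N#[C:8][C:5](=[O:9])[CH:7]=O>>[O+:9]#[C-:5].N#[C:8][CH:7]=O`. The steps of one class all share one pattern of changing bonds between the same elements; in this step a carbon-carbon bond forms, two carbon-carbon bonds break and a carbon-oxygen double bond becomes a triple bond; the members are steps that start from one molecule, taken from two public data sets and computed anew. In the steps of one class the same bonds change and the same ones share an atom; the members have at most 10 non-hydrogen atoms. C5 is the carbon taken out of the chain, and O9 stays on it. C7-C5 breaks and C5-C8 breaks, which leaves C5 bonded to O9 alone. C7-C8 forms, joining the cyano carbon straight to the formyl carbon. At the saddle point C5, C7 and C8 form a ring of three atoms, and O9 lies outside it. C5-O9 is drawn as a double bond in the reactant and as a triple bond in the product, where C5 carries a formal negative charge and O9 a formal positive charge. That pair of atoms is carbon monoxide. The other product is formyl cyanide, in which C7 now bears C8 in place of C5. One level throughout, B3LYP-D3(BJ)/def2-SVP, gas phase, geometries and harmonic frequencies included; in this class one molecule passes through the saddle point; each barrier is taken from the minimum at the reactant end of the path. A barrier with zero-point energy is the electronic barrier plus the change in the energy that vibrations retain at absolute zero. This step has an electronic barrier of 56.1 kcal/mol; with zero-point energy it stands at 54.0 kcal/mol: a correction of -2.1 kcal/mol. Counted over 36 of the class's steps, the correction has a median of -3.2 kcal/mol; the middle four fifths reach from -4.1 kcal/mol to -2.7 kcal/mol; the step told here lies over that range. With only the electronic barrier of a further step in hand: take off 3.2 kcal/mol, keep 0.9 kcal/mol as margin; at least four of five counted steps lay inside. Checked on this step itself: 52.9 kcal/mol from the rule, 54.0 kcal/mol from the calculation, a distance of 1.1 kcal/mol, outside the margin.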